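Look at the two molecules with me before any energy comes up. One is `FC(F)(F)[C:1]([CH:6]=[CH2:8])=[O:7]`: the carbonyl carbon C1 bears a trifluoromethyl group, is double-bonded to O7, and is joined to C6, which in turn is double-bonded to the methylene end C8. The other is `CCO[CH:9]=[CH2:5]`: C9 bears the ethoxy group, and C5 is its methylene end.

What has to happen to reach `CCO[C@H:9]1[CH2:8][CH:6]=[C:1](C(F)(F)F)[O:7][CH2:5]1`? Two new bonds: C8-C9 forms and O7-C5 forms. Inside the chain of four atoms, C6-C1 rises to a double bond. C8-C6 drops to a single bond, C1-O7 drops to a single bond, and C9-C5 drops to a single bond as well. Notice which ends meet as drawn: the carbon that bears the ethoxy group bonds to the methylene end C8, and the oxygen takes the methylene end C5. At the saddle point the reacting atoms form a ring of six, and its shape is endo.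

Where were the structures found? The saddle point and the minima on both sides were optimised at B3LYP-D3(BJ)/def2-SVP in the gas phase; each of the other levels is a single point on those structures.

Now the open questions. How high is the climb from the two separate molecules? And how does that number depend on the level you name with it? Before any figure, the convention: unless something else is named, an energy here is an electronic energy at B3LYP-D3(BJ)/def2-SVP in the gas phase, and a barrier is counted from the separated molecules.

For the geometry's own level, the calculation finds an 18.2 kcal/mol barrier in electronic energy above the separated molecules at B3LYP-D3(BJ)/def2-SVP in the gas phase. The step ends at a -30.3 kcal/mol reaction energy in electronic energy between the separate, relaxed molecules of the two sides at B3LYP-D3(BJ)/def2-SVP in the gas phase.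

Take the next level by name. The single points yield a 25.2 kcal/mol barrier in electronic energy above the separated molecules at M06-2X/def2-TZVP//B3LYP-D3(BJ)/def2-SVP in the gas phase. What is the shift? Here going from B3LYP-D3(BJ)/def2-SVP to M06-2X/def2-TZVP//B3LYP-D3(BJ)/def2-SVP, in electronic energy in the gas phase, raises the barrier, counted from the separated molecules, by 7.0 kcal/mol. For the two sides of the step you get a -31.2 kcal/mol reaction energy in electronic energy between the separate, relaxed molecules of the two sides at M06-2X/def2-TZVP//B3LYP-D3(BJ)/def2-SVP in the gas phase.

One level remains. Its single points come out with a 25.8 kcal/mol barrier in electronic energy above the separated molecules at ωB97M-V/def2-TZVP//B3LYP-D3(BJ)/def2-SVP in the gas phase, beside a -30.1 kcal/mol reaction energy in electronic energy between the separate, relaxed molecules of the two sides at ωB97M-V/def2-TZVP//B3LYP-D3(BJ)/def2-SVP in the gas phase. And the shift this time? In the computed energies, going from B3LYP-D3(BJ)/def2-SVP to ωB97M-V/def2-TZVP//B3LYP-D3(BJ)/def2-SVP, in electronic energy in the gas phase, raises the barrier, counted from the separated molecules, by 7.6 kcal/mol.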